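`[CH:1]#[N+:5][NH-:3].CC(C)[C:2](C)=[CH2:8]`

Student: When someone quotes the barrier of this cycloaddition, which number do they mean?

Tutor: Begin with the bonds. Two bonds form: C1-C2 is a new bond between the carbon end of `[CH:1]#[N+:5][NH-:3]` and the substituted alkene carbon of `[CH2:8]=[C:2](C)C(C)C`, and N3-C8 is a new bond between the terminal nitrogen and the methylene end. In the same step C1-N5 drops to a double bond and C2-C8 drops to a single bond. The whole change is `[CH:1]#[N+:5][NH-:3].CC(C)[C:2](C)=[CH2:8]>>CC(C)[C@:2]1(C)[CH:1]=[N:5][NH:3][CH2:8]1`. At the transition state the reacting atoms C1, N5, N3, C8 and C2 form a ring of five atoms. The product `CC(C)[C@:2]1(C)[CH:1]=[N:5][NH:3][CH2:8]1` keeps them as a five-membered ring. C2 carries a methyl group and an isopropyl group, and in the product it is bonded to four different carbon atoms.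

The structures tell you which bonds change, and there they stop. How high does the saddle point lie above the two molecules? And does one saddle point carry one number only?

An energy needs a convention to be readable: unless something else is named, an energy here is an electronic energy at ωB97M-V/def2-TZVP on geometries from B3LYP-D3(BJ)/def2-SVP in the gas phase, and a barrier is counted from the separated molecules. Under that convention the calculation finds a barrier of 10.7 kcal/mol in electronic energy above the separated molecules at ωB97M-V/def2-TZVP//B3LYP-D3(BJ)/def2-SVP in the gas phase.

Now keep every geometry as it is and exchange only the method that evaluates the energy. What does each one give for the same saddle point? Set side by side, the barrier in electronic energy above the separated molecules in the gas phase, always with the saddle point and the minima on both sides as optimised at B3LYP-D3(BJ)/def2-SVP, comes to 7.4 kcal/mol at B3LYP-D3(BJ)/def2-SVP, 6.3 kcal/mol at B3LYP-D3(BJ)/6-31G(d), 9.5 kcal/mol at M06-2X/6-311+G(d,p), 12.7 kcal/mol at ωB97X-D/def2-TZVP and 10.7 kcal/mol at ωB97M-V/def2-TZVP.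

It helps to read these values as steps away from the method that produced the geometries. With another basis set under the same functional, going from B3LYP-D3(BJ)/def2-SVP to B3LYP-D3(BJ)/6-31G(d)//B3LYP-D3(BJ)/def2-SVP, in electronic energy in the gas phase, lowers the barrier, counted from the separated molecules, by 1.1 kcal/mol. With another functional, going from B3LYP-D3(BJ)/def2-SVP to M06-2X/6-311+G(d,p)//B3LYP-D3(BJ)/def2-SVP, in electronic energy in the gas phase, raises the barrier, counted from the separated molecules, by 2.1 kcal/mol. For a third comparison, going from B3LYP-D3(BJ)/def2-SVP to ωB97X-D/def2-TZVP//B3LYP-D3(BJ)/def2-SVP, in electronic energy in the gas phase, raises the barrier, counted from the separated molecules, by 5.3 kcal/mol.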